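In the drawn reactant of the step `C/[N:8]=[C:1](c1ccoc1)/[CH:5]=[CH:7]\[O:9][SiH:3](C)C>>C[N:8](/[C:1](c1ccoc1)=[CH:5]\[CH:7]=[O:9])[SiH:3](C)C`, a methyl group sits on the imine nitrogen N8, a furan ring sits on its neighbour C1, and a silicon bearing one hydrogen and two methyl groups sits on O9.

The step drawn here, read from left to right, is a 1,5-shift of a silyl group from oxygen to nitrogen.

The furan ring is joined to C1 through a carbon that has no bond to the ring oxygen. The third partner of C1 is C5, which carries one hydrogen and is doubly bonded to C7. C7 also carries one hydrogen and holds O9 by a single bond. The reactant is a silyl ether of an enol, and its chain of reacting atoms runs O9, C7, C5, C1, N8, with N8 doubly bonded to C1. On the product side, N8 carries three single bonds: to its methyl group, to C1 and to Si3. O9 is the oxygen of an aldehyde group at C7 and has no silicon on it. The new bond is N8-Si3, and O9-Si3 is the bond that is gone. N8-C1 drops to a single bond, C1-C5 rises to a double bond, C5-C7 drops to a single bond, and C7-O9 rises to a double bond.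

The comparison is of electronic energies in the gas phase; reaction energies are differences between the reactant and the product, each at its lowest located minimum; the two levels differ in how the energy is computed, not in the structures: the geometries are those of B3LYP-D3(BJ)/def2-SVP.

This step's reaction energy is -0.8 kcal/mol at B3LYP-D3(BJ)/def2-SVP and 0.5 kcal/mol at B3LYP-D3(BJ)/def2-TZVP; that is a shift of +1.3 kcal/mol; the reaction energy's sign turns between the two levels.

In this class, with 38 steps counted, shifts run from +1.1 kcal/mol to +2.2 kcal/mol in eight cases of ten, with a median of +1.5 kcal/mol; this step, one of those counted, lies inside that span.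

On a further step of the class, add 1.5 kcal/mol to its reaction energy at B3LYP-D3(BJ)/def2-SVP to estimate the one at B3LYP-D3(BJ)/def2-TZVP, with a margin of 0.7 kcal/mol (how far that span reaches from its median); that margin is on the change of level alone.

Worked on this step, -0.8 kcal/mol plus 1.5 kcal/mol makes 0.7 kcal/mol; the value computed at B3LYP-D3(BJ)/def2-TZVP is 0.5 kcal/mol; the difference, 0.2 kcal/mol, is inside the margin; the rule aside, 1.3 kcal/mol separates the value at B3LYP-D3(BJ)/def2-SVP from the value at B3LYP-D3(BJ)/def2-TZVP.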